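Start with what is on the page. `[CH:3]#[N+:9][NH-:6]` is a chain of three heavy atoms: C3 carries one hydrogen, N9 in the middle carries the formal plus charge, and N6 carries one hydrogen and the formal minus charge. `CC(=O)O[C:1]1=[CH:2]CCC1` is a five-membered carbon ring with a double bond between C1 and C2. The acetoxy group sits directly on C1, while C2 carries only a hydrogen.

The ends of the chain, C3 and N6, must meet the two ends of the double bond, and there are two ways to line them up. In the acetoxy-bearing carbon at nitrogen path, C3-C2 forms and N6-C1 forms. Its product is `CC(=O)O[C@:1]12CCC[C@H:2]1[CH:3]=[N:9][NH:6]2`. In the acetoxy-bearing carbon at carbon path, C3-C1 forms and N6-C2 forms. Its product is `CC(=O)O[C@@:1]12[CH:3]=[N:9][NH:6][C@@H:2]1CCC2`. Either way C1-C2 drops to a single bond, C3-N9 drops to a double bond, and a new five-membered ring is fused to the old one.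

From the structures one would expect the lone pair on the acetoxy oxygen to feed the double bond. The forecaster reasoned that this would leave C2 as the nucleophilic end and C1 as the positive end. The forecaster thought that the empty orbital of the three-atom chain would be concentrated on C3. The forecaster expected that C3 would pair with C2 and N6 with C1. The forecaster argued that C1 would be the carbon best able to carry partial positive charge as the carbon-nitrogen bond formed. The forecaster judged that the other pairing would run against these electronics and would put the new carbon-carbon bond on the carbon carrying the ester group. The forecaster expected that the path with the acetoxy-bearing carbon at nitrogen would have the lower barrier by a moderate but clear margin.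

What follows is electronic energy at ωB97M-V/def2-TZVP on geometries from B3LYP-D3(BJ)/def2-SVP in the gas phase wherever nothing else is named, with each barrier counted from the separated molecules. The blind forecast that the acetoxy-bearing carbon at nitrogen path would have the lower barrier holds: the barrier in electronic energy above the separated molecules at ωB97M-V/def2-TZVP//B3LYP-D3(BJ)/def2-SVP in the gas phase on the acetoxy-bearing carbon at carbon path, 8.2 kcal/mol, is higher than that on the acetoxy-bearing carbon at nitrogen path, 6.3 kcal/mol. As for the size of the gap, the blind forecast of 3.5 kcal/mol for the gap by which the acetoxy-bearing carbon at nitrogen path would lie below the other, both barriers taken in electronic energy above the separated molecules at ωB97M-V/def2-TZVP//B3LYP-D3(BJ)/def2-SVP in the gas phase, came out 1.6 kcal/mol too large, which counts as a hit.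

Now follow the reacting atoms to the saddle point. In both paths they form a ring of five atoms. The charges are IAO charges and the bond orders are of Wiberg's kind, in the IAO basis, at B3LYP-D3(BJ)/def2-SVP. The transition state is early in both paths. The two new bonds are the thing to watch. C3-C2 has covered 29% of the way to its product bond order at the transition state of the acetoxy-bearing carbon at nitrogen path, and N6-C1 has covered 15% of the way to its product bond order. On the other path, C3-C1 has covered 26% of the way to its product bond order at the transition state of the acetoxy-bearing carbon at carbon path, and N6-C2 has covered 25% of the way to its product bond order. At the transition state of the acetoxy-bearing carbon at carbon path, C3-C1 and N6-C2 are about equally far along.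

With both saddle points in view, the two paths can be set against each other. The acetoxy-bearing carbon at nitrogen path is favoured over the acetoxy-bearing carbon at carbon path, of the paths computed. In the calculation, the barrier in electronic energy above the separated molecules at ωB97M-V/def2-TZVP//B3LYP-D3(BJ)/def2-SVP in the gas phase of the acetoxy-bearing carbon at carbon path lies 1.9 kcal/mol above that of the acetoxy-bearing carbon at nitrogen path. The two products hold the same atoms in a different arrangement, and the reaction energy in electronic energy between the separate, relaxed molecules of the two sides at ωB97M-V/def2-TZVP//B3LYP-D3(BJ)/def2-SVP in the gas phase on the acetoxy-bearing carbon at nitrogen path, -75.6 kcal/mol, is lower than that on the acetoxy-bearing carbon at carbon path, -71.1 kcal/mol. The method behind the geometries gives its own pair of barriers. The barrier in electronic energy above the separated molecules at B3LYP-D3(BJ)/def2-SVP in the gas phase on the acetoxy-bearing carbon at carbon path, 4.8 kcal/mol, is higher than that on the acetoxy-bearing carbon at nitrogen path, 2.5 kcal/mol.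

Next come the charges on the two ends of the chain at the saddle point. The charge on C3 at the transition state of the acetoxy-bearing carbon at carbon path, -0.17 e, is more negative than that at the transition state of the acetoxy-bearing carbon at nitrogen path, -0.13 e. The charge on N6 at the transition state of the acetoxy-bearing carbon at nitrogen path, -0.42 e, is more negative than that at the transition state of the acetoxy-bearing carbon at carbon path, -0.34 e. Does the charge on N6 at the transition state go along with the barrier here?

In this pair the lower barrier in electronic energy above the separated molecules at ωB97M-V/def2-TZVP//B3LYP-D3(BJ)/def2-SVP in the gas phase goes with the more negative charge on N6 at the transition state.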